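Given `CC(=O)Oc1cccc(C#[N+][S-])c1` and `C=COC`, which carbon of the double bond ends up joined to sulfur, the one that carries the methoxy group or the bare methylene end?

The labels show what is at stake. In `CC(=O)Oc1cccc([C:1]#[N+:7][S-:3])c1` the chain of C1, N7 and S3 hangs on a benzene ring that also bears an acetoxy group in the meta position. Nitrogen carries the formal positive charge and sulfur the formal negative one. In `CO[CH:9]=[CH2:5]`, C9 carries the methoxy group and C5 is the methylene end. New bonds form at C1 and S3 on either route.

Which bonds does each route make? One route is drawn as `CC(=O)Oc1cccc([C:1]#[N+:7][S-:3])c1.CO[CH:9]=[CH2:5]>>CO[C@@H:9]1[C:1](c2cccc(OC(C)=O)c2)=[N:7][S:3][CH2:5]1`. Here C1-C9 forms and S3-C5 forms. The methoxy-bearing carbon lands next to C1, and this route goes by the name of the substituted carbon at carbon path. The other route is drawn as `CC(=O)Oc1cccc([C:1]#[N+:7][S-:3])c1.CO[CH:9]=[CH2:5]>>CO[C@H:9]1[S:3][N:7]=[C:1](c2cccc(OC(C)=O)c2)[CH2:5]1`. Here C1-C5 forms and S3-C9 forms. The methoxy-bearing carbon lands on sulfur, and this route goes by the name of the substituted carbon at sulfur path. Each product is a five-membered ring. In the drawings of both routes, the bond between C1 and N7 goes from triple to double, and C5-C9 drops to a single bond.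

Three questions are open. How long are the new bonds at each transition state, how high is each barrier, and what sets the two transition states apart?

Take the substituted carbon at carbon path. The optimised structure has lengths of 2.19 Å for C1-C9 and 2.67 Å for S3-C5 at the transition state of the substituted carbon at carbon path. A second gauge is bond order, and the bond orders are of Wiberg's kind, in the IAO basis, at B3LYP-D3(BJ)/def2-SVP. On that gauge, the two forming bonds have made 32% of their change in bond order on average at the transition state of the substituted carbon at carbon path.

Now the substituted carbon at sulfur path, with the other pair of new bonds. Its optimised structure has lengths of 2.21 Å for C1-C5 and 2.97 Å for S3-C9 at the transition state of the substituted carbon at sulfur path. On the same gauge, the two forming bonds have made 25% of their change in bond order on average.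

Where do these two structures lie along their paths? The transition state is early in both paths.

How high is each barrier? Heights come next, and one convention covers them: unless something else is named, an energy here is an electronic energy at ωB97M-V/def2-TZVP on geometries from B3LYP-D3(BJ)/def2-SVP in the gas phase, and a barrier is counted from the separated molecules. Setting the two paths side by side, from the substituted carbon at sulfur path to the substituted carbon at carbon path the barrier in electronic energy above the separated molecules at ωB97M-V/def2-TZVP//B3LYP-D3(BJ)/def2-SVP in the gas phase goes up by 2.7 kcal/mol, from 9.5 kcal/mol to 12.2 kcal/mol. Back at the fork, the substituted carbon at sulfur path is favoured over the substituted carbon at carbon path, of the paths computed.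

What sets the two transition states apart? Take the progress of the new bonds: the mean share of their change in bond order that the two forming bonds have made at the transition state of the substituted carbon at carbon path, 32%, is larger than that at the transition state of the substituted carbon at sulfur path, 25%. Next comes synchronicity, one figure for each saddle point: the synchronicity at the transition state of the substituted carbon at sulfur path, 0.77, is smaller than that at the transition state of the substituted carbon at carbon path, 0.95.

Do the products differ as well? The two rings are isomers, with the methoxy group on the carbon next to C1 in one and on the carbon next to sulfur in the other. The reaction energy in electronic energy between the separate, relaxed molecules of the two sides at ωB97M-V/def2-TZVP//B3LYP-D3(BJ)/def2-SVP in the gas phase on the substituted carbon at sulfur path, -50.3 kcal/mol, is lower than that on the substituted carbon at carbon path, -48.6 kcal/mol.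

One pair of barriers remains, from the geometry calculations themselves. The barrier in electronic energy above the separated molecules at B3LYP-D3(BJ)/def2-SVP in the gas phase on the substituted carbon at carbon path, 7.4 kcal/mol, is higher than that on the substituted carbon at sulfur path, 4.1 kcal/mol.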